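What sits on the reacting atoms of `C[C:5]([O:3][C@H:2](C1CCC1)[CH:1]=[CH2:4])=[CH2:6]`? C5 carries a methyl group and is bonded to O3 and, by a double bond, to the methylene end C6. O3 is bonded to C2, which bears the cyclobutyl ring and the vinyl group made of C1 and C4.

Which bonds must change to reach `C[C:5](=[O:3])[CH2:6][CH2:4]/[CH:1]=[CH:2]/C1CCC1`? C6-C4 forms and O3-C2 breaks. C5-O3 rises to a double bond, and so does C2-C1. C6-C5 drops to a single bond, as does C1-C4. At the transition state the reacting atoms form a ring of six atoms, in the boat shape.

What would one say of the energies from the structures alone? The forecaster reasoned that a strong carbonyl group and a new carbon-carbon single bond are bought with weaker bonds, so that energy should be released. It thought that the methyl ketone and the cyclobutyl group on a trans alkene would add some stabilisation to the product. For the barrier, the forecaster reasoned that the methyl group on C5 and the secondary carbon C2 should ease the cleavage. It expected the boat shape to cost extra through eclipsing and poorer orbital alignment.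

How is an energy counted here? Throughout, energies are given in electronic energy at ωB97M-V/def2-TZVP//B3LYP-D3(BJ)/def2-SVP in the gas phase, unless something else is named, and a barrier is counted from the reactant at its lowest located minimum.

How high is the saddle point? The optimised structures yield a barrier in electronic energy above the reactant at its lowest located minimum at ωB97M-V/def2-TZVP//B3LYP-D3(BJ)/def2-SVP in the gas phase that comes to 34.2 kcal/mol. On this height, the blind forecast of 33.0 kcal/mol for the barrier in electronic energy above the reactant at its lowest located minimum at ωB97M-V/def2-TZVP//B3LYP-D3(BJ)/def2-SVP in the gas phase came out 1.2 kcal/mol too low, which counts as a hit.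

Where does the product lie? The calculation finds a -18.9 kcal/mol reaction energy in electronic energy between the separate, relaxed molecules of the two sides at ωB97M-V/def2-TZVP//B3LYP-D3(BJ)/def2-SVP in the gas phase. The blind forecast of -20.0 kcal/mol for the reaction energy in electronic energy between the separate, relaxed molecules of the two sides at ωB97M-V/def2-TZVP//B3LYP-D3(BJ)/def2-SVP in the gas phase came out 1.1 kcal/mol too low, which counts as a hit.

What do other levels make of the same geometries? Side by side, the barrier in electronic energy above the reactant at its lowest located minimum in the gas phase, always with the saddle point and the minima on both sides as optimised at B3LYP-D3(BJ)/def2-SVP, comes to 27.5 kcal/mol at B3LYP-D3(BJ)/def2-SVP, 28.5 kcal/mol at B3LYP/6-31G(d), 30.9 kcal/mol at PBE0-D3(BJ)/def2-SVP, 33.9 kcal/mol at ωB97X-D/def2-TZVP and 34.2 kcal/mol at ωB97M-V/def2-TZVP. Against the geometry's own level, going from B3LYP-D3(BJ)/def2-SVP to B3LYP/6-31G(d)//B3LYP-D3(BJ)/def2-SVP, in electronic energy in the gas phase, moves the barrier, counted from the reactant at its lowest located minimum, by 1.0 kcal/mol, which counts as about the same. Next, going from B3LYP-D3(BJ)/def2-SVP to PBE0-D3(BJ)/def2-SVP//B3LYP-D3(BJ)/def2-SVP, in electronic energy in the gas phase, raises the barrier, counted from the reactant at its lowest located minimum, by 3.4 kcal/mol. Finally, going from B3LYP-D3(BJ)/def2-SVP to ωB97X-D/def2-TZVP//B3LYP-D3(BJ)/def2-SVP, in electronic energy in the gas phase, raises the barrier, counted from the reactant at its lowest located minimum, by 6.4 kcal/mol.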